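Question: for the addition of `[O-][N+]#CBr` to `O=C1C=CC(=O)C(F)=C1`, how high is the barrier, and how does its value depend on the way it is quoted?

Start with the drawn structures. In `Br[C:3]#[N+:9][O-:2]` the carbon C3 carries a bromine atom and is joined to N9, which bears a formal positive charge; O2, on the other side of N9, bears the formal negative charge. In `O=C1C=CC(=O)[CH:1]=[C:8]1F` the double bond C1-C8 lies in a six-membered ring, and each of its two carbons stands next to a carbonyl group. C1 carries a hydrogen atom, C8 a fluorine atom. The bond C3-C1 forms and the bond O2-C8 forms. C3-N9 drops to a double bond and C1-C8 drops to a single bond. The product `O=C1C=CC(=O)[C@@H:1]2[C:3](Br)=[N:9][O:2][C@:8]12F` thus has a five-membered ring joined to the six-membered one along C1-C8, with fluorine and O2 on the same saturated carbon.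

The forecaster reasoned that the two carbonyl groups and the fluorine make the ring double bond electron-poor. It reasoned that donation from the filled orbital of the three-atom partner into the empty orbital of that double bond should be strong, so the barrier would lie below that of a plain alkene. For the reaction energy the forecaster argued that two new single bonds should outweigh the two multiple-bond components given up. It thought that the lost conjugation with the carbonyl groups and the compact two-ring frame would pay back a part of that gain.

Now an energy is needed, and with it a convention: energies are given in electronic energy at ωB97M-V/def2-TZVP//B3LYP-D3(BJ)/def2-SVP in the gas phase, unless something else is named, and a barrier is counted from the separated molecules. For the climb to the saddle point, whose reacting atoms form a ring of five, the calculation gives an 8.0 kcal/mol barrier in electronic energy above the separated molecules at ωB97M-V/def2-TZVP//B3LYP-D3(BJ)/def2-SVP in the gas phase. The blind forecast of 11.0 kcal/mol for the barrier in electronic energy above the separated molecules at ωB97M-V/def2-TZVP//B3LYP-D3(BJ)/def2-SVP in the gas phase lies 3.0 kcal/mol over the calculated value. On the product side, the blind forecast of -36.0 kcal/mol for the reaction energy in electronic energy between the separate, relaxed molecules of the two sides at ωB97M-V/def2-TZVP//B3LYP-D3(BJ)/def2-SVP in the gas phase lies 17.9 kcal/mol over the calculated value.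

The same geometries can be evaluated with other methods: the barrier in electronic energy above the separated molecules in the gas phase, always with the saddle point and the minima on both sides as optimised at B3LYP-D3(BJ)/def2-SVP, comes to 3.1 kcal/mol at B3LYP-D3(BJ)/def2-SVP, 1.1 kcal/mol at B3LYP-D3(BJ)/6-31G(d), 11.5 kcal/mol at M06-2X/def2-TZVP, 8.0 kcal/mol at ωB97X-D/def2-SVP and 8.0 kcal/mol at ωB97M-V/def2-TZVP. Counted as shifts, set against B3LYP-D3(BJ)/def2-SVP, B3LYP-D3(BJ)/6-31G(d)//B3LYP-D3(BJ)/def2-SVP lowers the barrier, counted from the separated molecules, by 2.0 kcal/mol, both in electronic energy in the gas phase. Next, set against B3LYP-D3(BJ)/def2-SVP, ωB97X-D/def2-SVP//B3LYP-D3(BJ)/def2-SVP raises the barrier, counted from the separated molecules, by 4.9 kcal/mol, both in electronic energy in the gas phase. Further, set against B3LYP-D3(BJ)/def2-SVP, M06-2X/def2-TZVP//B3LYP-D3(BJ)/def2-SVP raises the barrier, counted from the separated molecules, by 8.4 kcal/mol, both in electronic energy in the gas phase.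

The surrounding medium comes at the end. For acetonitrile, going from the gas phase to a conductor-like polarizable continuum model of acetonitrile at B3LYP-D3(BJ)/def2-SVP, in electronic energy, raises the barrier, counted from the separated molecules, by 1.1 kcal/mol, and going from the gas phase to the SMD (solvation model based on density) continuum model of acetonitrile at B3LYP-D3(BJ)/def2-SVP, in electronic energy, moves the barrier, counted from the separated molecules, by 0.8 kcal/mol, which counts as about the same. For toluene, going from the gas phase to a conductor-like polarizable continuum model of toluene at B3LYP-D3(BJ)/def2-SVP, in electronic energy, moves the barrier, counted from the separated molecules, by 0.6 kcal/mol, which counts as about the same, and going from the gas phase to the SMD (solvation model based on density) continuum model of toluene at B3LYP-D3(BJ)/def2-SVP, in electronic energy, raises the barrier, counted from the separated molecules, by 1.2 kcal/mol.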